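`CC(C)/[CH:7]=[S+:5]/[O-:8].c1csc([CH:1]=[CH2:6])n1`

Notes for later me on this ring-forming step. Start with what sits on the reacting atoms. On one partner, C7 carries an isopropyl group and one hydrogen, and it is double-bonded to S5. S5 carries O8, and as drawn the plus charge stands on S5 and the minus charge on O8. So this partner brings a chain of three reacting atoms, C7, S5 and O8, with the isopropyl group on the carbon end and no group on the oxygen end. On the other partner, the reacting atoms are the two vinyl carbons. C1 has one hydrogen and the thiazole ring, joined through the ring carbon that stands between the ring sulfur and the ring nitrogen. C6 is the methylene end, with two hydrogens and no other group.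

Written out, the step is `CC(C)/[CH:7]=[S+:5]/[O-:8].c1csc([CH:1]=[CH2:6])n1>>CC(C)[C@H:7]1[S:5][O:8][C@@H:1](c2nccs2)[CH2:6]1`.

Now walk through the drawing. Two bonds form: C7-C6 and O8-C1. So the carbon end of the chain is joined to the methylene end of the vinyl group, and the oxygen end is joined to the carbon bearing the thiazole. Follow the product ring around: C7, S5, O8, C1, C6, and back to C7. That makes a five-membered ring with sulfur and oxygen as neighbours. The isopropyl group is on C7, next to S5, and the thiazole is on C1, next to O8, with the methylene C6 between those two carbons. The thiazole ring is drawn unchanged. The formal charges are gone in the product: S5 is a neutral sulfur with two single bonds, one to C7 and one to O8. C7 and C1 are both drawn as stereocentres, each with one hydrogen. At the saddle point the reacting atoms form a ring of five atoms, and the shape is endo.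

No structure was relaxed in a solvent: each number there rests on single points at the gas-phase geometries and is set against the gas phase; energies are electronic, at B3LYP-D3(BJ)/def2-SVP, the barrier counted from the complex of the two partners; 0.5 kcal/mol or less counts as about the same. The calculation gives the step a barrier of 9.6 kcal/mol in the gas phase. For acetonitrile, the conductor-like model raises the barrier by 0.8 kcal/mol; SMD raises it by 0.2 kcal/mol: the second counts as about the same as in the gas phase. For toluene, the conductor-like model raises the barrier by 0.5 kcal/mol; SMD leaves it unchanged to the tenth of a kcal/mol: both count as about the same as in the gas phase. Acetonitrile and toluene leave the barrier about where the other does, 0.3 kcal/mol apart, both in the conductor-like model. Charges are IAO charges. The labelled atoms are the vinyl carbons C1 and C6 and the chain C7, S5 and O8: C7-C6 and O8-C1 form, C7-S5 drops to a single bond, C6-C1 drops to a single bond, and S5-O8 is drawn as a single bond on both sides. At the transition state the labelled atoms bear 0.33 e less charge, signs aside, than at the reactant end of the path. Of every 100 steps computed alike whose labelled atoms bear over 0.10 e less charge, signs aside, at the transition state, acetonitrile in the conductor-like model lowers the barrier in 31, leaves it about the same in 35 and raises it in 34: this step is one of the 34 with the higher barrier; in SMD acetonitrile leaves this step's barrier about the same. The def2-SVP basis is too small for the bonds of oxidised sulfur. With the geometries unchanged, a better level, ωB97M-V/def2-TZVP, gives this step a gas-phase barrier of 18.4 kcal/mol.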